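What sits at the reacting atoms of `[BH3-:4][NH3+:8].Clc1cccc(C[CH:3]=[O:7])c1>>[BH2:4][NH2:8].Clc1cccc(C[CH2:3][OH:7])c1`? On the left, B4 and N8 are bonded to each other and each bears three hydrogens: H4 is one of the three on B4, H8 one of the three on N8. As drawn, B4 has a formal negative charge and N8 a formal positive charge, and the molecule as a whole is neutral. The other molecule, `[O:7]=[CH:3]Cc1cccc(Cl)c1`, is an aldehyde. Its C3 is double-bonded to O7, bears one hydrogen and is joined to a methylene group. That methylene group stands on a benzene ring, and a chlorine atom stands on the same ring, meta to it. The step drawn here, read from left to right, is a transfer of two hydrogens from an amine borane to a carbonyl group.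

Which hydrogen ends up on which atom? Six named atoms carry the change: B4, N8, H4 and H8 in one molecule, C3 and O7 in the other. B4-H4 breaks and H4-C3 forms, so H4 passes from boron to the carbonyl carbon. H8-N8 breaks and H8-O7 forms, so H8 passes from nitrogen to the carbonyl oxygen.

What happens to the carbonyl group? C3-O7 drops to a single bond. Nothing else on that molecule changes as drawn: the methylene group, the benzene ring and the chlorine atom carry the same bonds on both sides.

What stands on the right? One product is `[OH:7][CH2:3]Cc1cccc(Cl)c1`, a primary alcohol: C3 now bears two hydrogens and O7 one. Without H4 and H8 the other product is `[BH2:4][NH2:8]`, with two hydrogens on B4, two on N8 and no formal charge on either atom.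

Barriers from the complex of the two partners, in electronic energy, in the gas phase, on geometries optimised at B3LYP-D3(BJ)/def2-SVP. The two molecules first bind to a complex that lies 14.9 kcal/mol below them at B3LYP-D3(BJ)/def2-SVP; the saddle point lies above that complex and 5.8 kcal/mol below the separated molecules: hence the barriers here count from the complex. Keep basis-set superposition in mind: with a double-zeta basis, partners that sit close use each other's basis functions, so the complex and the saddle point both come out a few kcal/mol too low relative to the separated molecules.

This step's barrier reads 9.1 kcal/mol at B3LYP-D3(BJ)/def2-SVP and 13.3 kcal/mol at ωB97M-V/def2-TZVP, a move by +4.2 kcal/mol. Of its class 155 steps are computed alike: for them that move has a median of +3.4 kcal/mol, and eight of ten lie between +2.4 kcal/mol and +4.3 kcal/mol: this step lies inside that span. Add the class's median to a barrier at B3LYP-D3(BJ)/def2-SVP: in eight of ten or more of these steps the sum lay within 1.0 kcal/mol of the barrier at ωB97M-V/def2-TZVP; on a next step of the class allow for as much. For this step the sum is 12.5 kcal/mol and the barrier at ωB97M-V/def2-TZVP 13.3 kcal/mol: 0.8 kcal/mol apart, within the allowance; taken as it is, the barrier at B3LYP-D3(BJ)/def2-SVP misses that at ωB97M-V/def2-TZVP by 4.2 kcal/mol; this step is itself among the 155 steps counted.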